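`[H]/N=C(\N)[N:1](N)[O:9][CH3:8]`

The bonds to be made and broken, C8-N1 and C8-O9, belong to the step `[H]/N=C(\N)[N:1](N)[O:9][CH3:8]>>[H]/N=C(\N)[N+:1](N)([O-:9])[CH3:8]`. A class here gathers steps in which the same bonds change; in this step a carbon-nitrogen bond forms and a carbon-oxygen bond breaks; its fellow members are steps that start from one molecule, from two public data sets, recomputed here. The sorting looks at the changing bonds and at which of them share an atom, at nothing beyond in the molecule; the members hold up to 10 non-hydrogen atoms. The reactant is one open-chain molecule of seven non-hydrogen atoms, with no ring and no formal charge. N1 carries three single bonds: one to an amino nitrogen, one to O9, and one to a carbon atom that also bears a second amino group and a double bond to an imine nitrogen. O9 has two neighbours, N1 and C8. C8 is a methyl carbon with three hydrogens, and O9 is the one atom other than hydrogen attached to it. The atom that gives up C8 and the atom that takes it up are directly bonded to each other, and the methyl carbon passes from one to the other. In the product the new C8-N1 bond gives N1 four substituents and a formal positive charge. O9, with C8-O9 lost, has N1 as its single neighbour and carries a formal negative charge. Counted from the minimum at the reactant end of the path: electronic energies, gas phase, geometries from B3LYP-D3(BJ)/def2-SVP throughout. Between M06-2X/def2-TZVP and ωB97M-V/def2-TZVP this step's barrier moves by -3.0 kcal/mol: from 75.1 kcal/mol to 72.1 kcal/mol. The class's own record, 120 steps computed alike: a median move of -2.3 kcal/mol, eight of ten from -3.1 kcal/mol to -0.2 kcal/mol: this step lies inside that span. With the median of the class added, the barrier at M06-2X/def2-TZVP met the one at ωB97M-V/def2-TZVP within 2.1 kcal/mol in eight of ten or more of the counted steps; the same sum and allowance serve for a next step computed alike. With nothing added this step's barriers at M06-2X/def2-TZVP and at ωB97M-V/def2-TZVP lie 3.0 kcal/mol apart; the class's median added gives a sum of 72.8 kcal/mol, 0.7 kcal/mol away: within the allowance. This step belongs to the 120 steps counted.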